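Groups around the reacting atoms, as drawn: `c1c(OC[CH:5]=[CH2:2])[c:7]c(c(-c2[nH]nc(c2)-c2ccccc2)c1O)O>>O1c2[c:7](c(c(-c3[nH]nc(-c4ccccc4)c3)c(O)c2)O)[C@@H:5]([CH2:2])C1`. C7, the radical carbon of the ring, sits between the carbon bearing the allyloxy group and a carbon bearing a hydroxyl group. C5 is the inner alkene carbon of that allyl group and C2 its terminal methylene. One bond forms, C5-C7, and C2-C5 becomes a single bond. In the product the radical sits on C2. As drawn, the step is an attack of an aryl radical on an allyl group that closes a five-membered ring.

The forecaster reasoned that an aryl radical is highly reactive and that the new carbon-carbon bond would outweigh the alkene pi bond lost. It expected an early transition state with a long forming bond, slightly compressed by the short tether. Turning the alkene toward the radical orbital should cost some torsional energy, and freezing the rotations of the allyl chain should add an entropic penalty to the free energy.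

Geometry of the saddle point next. The computation returns C5-C7 of length 2.33 Å in the transition state and C5-C7 at 1.51 Å at the product end. The blind guess of 2.30 Å for C5-C7 in the transition state turned out 0.03 Å too short. The alkene bond comes out as C2-C5 at 1.32 Å at the reactant end of the path, C2-C5 at 1.34 Å at the saddle point and C2-C5 at 1.48 Å at the end of the path.

Now the energies: the measure is gas-phase free energy (Grimme's treatment of low modes, 298 K, 1 atm), from the minimum at the start of the path. The source of both energies and geometries is OrbMol v2 (a neural network potential). The step needs a barrier of 1.7 kcal/mol. The blind guess of 6.5 kcal/mol for the barrier lay 4.8 kcal/mol too high. The balance of the step is a -35.5 kcal/mol reaction energy between the path's two minima. The path began from one starting conformer. The potential approximates ωB97M-V in def2-TZVPD.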